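I begin with the drawing and read it group by group. The reaction as drawn is `O=[C:4]=[C:2](Cl)Cl.C[Si](C)(C)[C:9]#[C:7]S(C)(=O)=O>>C[Si](C)(C)[C:9]1=[C:7](S(C)(=O)=O)[C:2](Cl)(Cl)[C:4]1=O`. On the ketene, C2 carries two chlorines, and C4 carries the oxygen. On the alkyne, C9 carries the trimethylsilyl group, and C7 carries the methylsulfonyl group. Two bonds form: C2-C7 and C4-C9. C2-C4 drops to a single bond, and C7-C9 drops from a triple to a double bond. The product is a ring of four carbons with its carbonyl at C4. The chlorines stay on C2, the silyl group stays on C9, and the sulfonyl group stays on C7.

As drawn, from left to right, this step is a [2+2] cycloaddition of a ketene with an alkyne to a cyclobutenone. A second start with the sulfonyl group turned by a quarter turn about its bond to the alkyne carbon fell back into the same saddle point (b3lyp-d3bj with def2-svp), so no second one was found, and only this one turn was tried.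

Now I turn to the height of the climb, and I put it as questions. How high is the barrier? In which kind of energy do I quote it? From which starting point do I count it? I settle the convention now. Unless something else is named, barriers are counted from the separated molecules and given in electronic energy, in the gas phase, at ωB97M-V/def2-TZVP//B3LYP-D3(BJ)/def2-SVP. The saddle point has a 16.1 kcal/mol barrier above the separated molecules, in electronic energy at ωB97M-V/def2-TZVP//B3LYP-D3(BJ)/def2-SVP in the gas phase.

I keep that zero and walk through the kinds of energy, one at a time. Zero-point energy comes in next. The calculation then has a 16.2 kcal/mol barrier above the separated molecules, in electronic energy with zero-point energy at ωB97M-V/def2-TZVP//B3LYP-D3(BJ)/def2-SVP in the gas phase. Enthalpy is my next stop. Here the saddle point carries a 15.8 kcal/mol barrier above the separated molecules, in enthalpy at ωB97M-V/def2-TZVP//B3LYP-D3(BJ)/def2-SVP in the gas phase. Now free energy, with the harmonic treatment. I write down a 30.1 kcal/mol barrier above the separated molecules, in free energy (harmonic, 1 atm) at ωB97M-V/def2-TZVP//B3LYP-D3(BJ)/def2-SVP in the gas phase.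

The low modes are next. In the treatment after Grimme, each vibration's entropy lies between that of a harmonic oscillator and that of a free rotor, the softer the vibration the closer to the rotor, while zero-point energy and enthalpy stay harmonic. With that treatment I note a 30.7 kcal/mol barrier above the separated molecules, in free energy (low modes after Grimme, 1 atm) at ωB97M-V/def2-TZVP//B3LYP-D3(BJ)/def2-SVP in the gas phase.

The remaining change is the standard state. Harmonic free energy now stands at a 28.2 kcal/mol barrier above the separated molecules, in free energy (harmonic, 1 M) at ωB97M-V/def2-TZVP//B3LYP-D3(BJ)/def2-SVP in the gas phase. With the low modes after Grimme, the entry is a 28.8 kcal/mol barrier above the separated molecules, in free energy (low modes after Grimme, 1 M) at ωB97M-V/def2-TZVP//B3LYP-D3(BJ)/def2-SVP in the gas phase.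

Now the other question: from where do I count? Everything so far starts at the separated molecules. The two partners also meet in a complex, and that complex is a starting point of its own. From it, the saddle point has a 21.6 kcal/mol barrier above the complex of the two partners, in electronic energy at ωB97M-V/def2-TZVP//B3LYP-D3(BJ)/def2-SVP in the gas phase. In harmonic free energy, the same saddle point has a 22.7 kcal/mol barrier above the complex of the two partners, in free energy (harmonic, 1 atm) at ωB97M-V/def2-TZVP//B3LYP-D3(BJ)/def2-SVP in the gas phase. Counted from the complex of the two partners the barrier in electronic energy at B3LYP-D3(BJ)/def2-SVP in the gas phase is 10.0 kcal/mol higher than counted from the separated molecules. Keep basis-set superposition in mind: with a double-zeta basis, partners that sit close use each other's basis functions, so the complex and the saddle point both come out a few kcal/mol too low relative to the separated molecules.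

Now I look at where the step leads, from the minimum at one end of the path to the minimum at the other. The calculation reaches a reaction energy that comes to -50.3 kcal/mol between the minima at the two ends of the path, in electronic energy at B3LYP-D3(BJ)/def2-SVP in the gas phase. I also note a reaction energy that comes to -46.4 kcal/mol between the minima at the two ends of the path, in electronic energy at ωB97M-V/def2-TZVP//B3LYP-D3(BJ)/def2-SVP in the gas phase.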